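`C[C:6]1=[CH:5][C@@H:3](F)[O:2]1>>C[C:6](/[CH:5]=[CH:3]\F)=[O:2]`

`C[C:6]1=[CH:5][C@H:3](c2ncco2)[O:2]1>>C[C:6](/[CH:5]=[CH:3]\c1ncco1)=[O:2]`

Taken from left to right as drawn, the one reaction is a four-electron ring opening of a 2H-oxete and so is the other.

The fluoro member and the oxazol-2-yl member share the same labelled atoms O2, C3, C5 and C6 and the same bond changes. The left-hand side of each reaction is a four-membered ring of three carbons and one oxygen. That ring runs from O2 through C3 and C5 to C6 and back to O2, with a double bond between C5 and C6 and a methyl group on C6. The right-hand side of each reaction is an open chain with a ketone and a carbon-carbon double bond. O2-C3 breaks, and the ring is gone with it. O2-C6 rises to a double bond, which makes C6 the ketone carbon. C5-C3 rises to a double bond, and C6-C5 drops to a single bond. The one group that is changed stands on C3: a fluorine atom in the fluoro member, an oxazol-2-yl ring in the oxazol-2-yl member. On both sides of each reaction it sits directly on C3, an atom whose bonds change. In the oxazol-2-yl member, the attachment to C3 is through the ring carbon between the oxazole oxygen and nitrogen, and the other atoms of that ring lie further off.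

Structures are not part of the comparison: reactants and products are the gas-phase ones in both media; both reaction energies are defined alike: the difference between the reactant and the product, each at its lowest located minimum, with the left-hand side subtracted; reaction energies are ranked with their signs, the more negative being the lower, and not ranked at 1.0 kcal/mol or less apart; the level B3LYP-D3(BJ)/def2-SVP and electronic energy are common to the four reaction energies.

For the reaction energy in the gas phase the calculation returns -23.9 kcal/mol for the fluoro member and -28.4 kcal/mol for the oxazol-2-yl member: a difference of 4.5 kcal/mol, and the oxazol-2-yl member lies lower.

In a conductor-like polarizable continuum model of toluene, -24.5 kcal/mol is computed as the reaction energy of the fluoro member, -28.5 kcal/mol as that of the oxazol-2-yl member: a difference of 4.0 kcal/mol, and the oxazol-2-yl member lies lower.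

Run the oxazol-2-yl member's reaction forwards and the fluoro member's backwards, on paper: the energy of that exchange is the oxazol-2-yl member's reaction energy less the fluoro member's.

From the gas phase to the conductor-like model of toluene, -0.6 kcal/mol is the shift of the fluoro member's reaction energy and -0.1 kcal/mol that of the oxazol-2-yl member's; the difference between the two changes by 0.5 kcal/mol, from -4.5 kcal/mol to -4.0 kcal/mol.

The count for this class covers 368 pairs built from 264 reactions: a reaction energy shifts by 0.5 kcal/mol in the median, a difference by 0.3 kcal/mol (sizes only); eight in ten differences change by 0.6 kcal/mol at most; ranking is possible in the gas phase for 303 pairs: in the conductor-like model of toluene the ranking comes out the same in 295, opposite in none, too close to call in 8; this pair is part of that count.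

For a pair of the class that was not counted, take the difference as it stands in the gas phase and use that value in the conductor-like model of toluene: eight pairs out of ten stay within 0.6 kcal/mol; the lower member stays the lower in 295 of 303 pairs that can be ranked; for a single reaction energy the median shift is 0.5 kcal/mol, above the difference's 0.3 kcal/mol yet under two times that; whether the continuum model is right in itself, these counts do not say.

The rule, applied to this pair, misses by 0.5 kcal/mol, within the 0.6 kcal/mol allowed; and the oxazol-2-yl member keeps the lower reaction energy from the gas phase to the conductor-like model of toluene.

How often such an estimate holds was counted on some computed cases of the class; for further cases it may hold less often.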